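How much of the bond change in this step has taken place by the time the path reaches its saddle point? The step as drawn is `c1n[cH:5][n:7][n:6][cH:3]1.COc1cccc(C[C:9]#[CH:4])c1>>COc1cccc(C[c:9]2[cH:3]cn[cH:5][cH:4]2)c1.[N:6]#[N:7]`. The step drawn here, read from left to right, is a Diels-Alder reaction of a triazine or pyridazine with an alkyne in which dinitrogen leaves in the same kinetic step. From the saddle point the path followed at this level leads down to the aromatic ring and dinitrogen; at the bicyclic adduct's geometry, far below the saddle point, it crosses a nearly flat shelf, falling only a little, without stopping at a minimum: on this path cycloaddition and loss of dinitrogen are one step. Of the two reactants, partner A is `c1[cH:3][n:6][n:7][cH:5]n1`, which bears C3, C5, N6 and N7, and partner B is `[CH:4]#[C:9]Cc1cccc(OC)c1`, which bears C4 and C9.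

Start with the structures. In the ring of partner A, C3 and C5 are linked through N6 and N7, and each carries a hydrogen. In partner B, C9 carries the methylene link to the methoxy-substituted benzene ring, and C4 carries a hydrogen. Two bonds form, C3-C9 and C5-C4. Two bonds break, C3-N6 and N7-C5, and N6 and N7 leave joined to each other as dinitrogen. The two ends of the alkyne differ, so do the two new bonds keep pace, or does one run ahead? Do the ring bonds begin to give way while the new bonds are forming, or only once those are complete? Which partner gives up charge, and what does it cost to bend each one into shape?

In partner A the ring has C3-N6 at 1.33 Å at the reactant end of the path and N7-C5 at 1.33 Å. The optimised structure of the saddle point has C3-C9 at 2.24 Å and C5-C4 at 2.11 Å and C3-N6 at 1.38 Å and N7-C5 at 1.39 Å at the transition state. How far has each bond come? Bond orders are Wiberg bond orders in the IAO basis and charges are IAO charges, at B3LYP-D3(BJ)/def2-SVP. For the new bonds, C3-C9 has covered 22% of the way to its product bond order at the transition state, and C5-C4 has covered 27% of the way to its product bond order. For the breaking bonds, C3-N6 has covered 15% of the way to its product bond order, and N7-C5 has covered 17% of the way to its product bond order. The four forming and breaking bonds have made 20% of their change in bond order on average, and the saddle point is early.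

Now the sequence along the path: along the path C5-C4 and C3-C9 change together, and along the path C3-N6 and N7-C5 change together. Across the two pairs, along the path C3-C9 changes before N7-C5, and along the path C3-N6 lags behind C5-C4. The path runs in two stages through a single transition state, with no minimum between them.

Which way does charge run between the partners? Partner B has given up 0.07 e of charge at the transition state, and partner A has taken up 0.07 e of charge at the transition state. The frontier orbitals stand beside this: the gap from the HOMO of partner A to the LUMO of partner B at B3LYP-D3(BJ)/def2-SVP, 6.3 eV, is larger than the gap from the HOMO of partner B to the LUMO of partner A at B3LYP-D3(BJ)/def2-SVP, 3.8 eV.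

What remains is the energy of the climb. The level is ωB97M-V/def2-TZVP//B3LYP-D3(BJ)/def2-SVP in the gas phase, the energies are given in electronic energy with zero-point energy and a barrier is counted from the separated molecules, unless something else is named. Bending the two partners into shape has its price, and here the electronic distortion energy of partner A at B3LYP-D3(BJ)/def2-SVP in the gas phase, 22.1 kcal/mol, is larger than that of partner B, 12.6 kcal/mol. The contact between them brings an electronic interaction energy of -18.8 kcal/mol between the two distorted partners at the transition state at B3LYP-D3(BJ)/def2-SVP in the gas phase. For the step as a whole, the calculation has a 21.2 kcal/mol barrier at ωB97M-V/def2-TZVP//B3LYP-D3(BJ)/def2-SVP in the gas phase, in electronic energy with zero-point energy, above the separated molecules. The step closes with a reaction energy of -101.5 kcal/mol at ωB97M-V/def2-TZVP//B3LYP-D3(BJ)/def2-SVP in the gas phase, in electronic energy with zero-point energy, between the separate, relaxed molecules of the two sides.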